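What could somebody tell about this step from the structures alone, and how close would that come to the calculation?

Let us begin with what the forecaster could see, and what not. It saw the structures, the bonds that change, the level, the medium and what was asked; it saw no number of the calculation. The step in front of it was `C[O:7][C:4]Cc1ccc(C#N)cc1.C[SiH3:1]>>C[O:7][C@H:4](Cc1ccc(C#N)cc1)[SiH2:1]C`. As drawn, from left to right, this step is an insertion of a singlet carbene into the Si-H bond of a hydrosilane. Partner A is `C[O:7][C:4]Cc1ccc(C#N)cc1`, which bears C4 and O7, and partner B is `C[SiH3:1]`, which bears Si1 and H1.

Read the drawing slowly. C4 is bonded to O7, which carries a methyl group, and to the methylene carbon of a benzyl group with a cyano group on its ring. Si1 carries a methyl group and two further hydrogens besides H1. As drawn, C4-Si1 forms, C4-H1 forms and Si1-H1 breaks. A drawing holds no energy and no bond length, so everything in the next few lines is reasoning.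

The forecaster reasoned that the lone pair on O7 would donate into the empty p orbital on C4. It reasoned that this donation would stabilize the carbene and make it less electrophilic, and that the barrier would stand above that of bare alkyl carbenes. The forecaster thought that the reactive silane would hold the cost down. The forecaster concluded that the transition state should be early, because partner B should be reactive and the product should lie strongly downhill. The forecaster expected C4-Si1 to stay long at the transition state, beyond a normal carbon-silicon bond. Si1-H1 should be stretched but still largely intact. The forecaster guessed one figure for the barrier and one for each of these two lengths.

Now to the calculation, and to the geometry of its saddle point, which comes with a single imaginary frequency of 165i cm-1. Take the contact to silicon: the optimised structure has C4-Si1 at 2.33 Å at the transition state, and the forecast of 2.65 Å for C4-Si1 was 0.32 Å too long. The path ends with C4-Si1 at 1.92 Å at the product end of the path.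

Turn next to the bond that breaks. It starts from Si1-H1 at 1.50 Å at the reactant end of the path. Then comes Si1-H1 at 1.53 Å at the transition state, and the forecast of 1.62 Å for Si1-H1 was 0.09 Å too long, which counts as a hit. The carbon-hydrogen bond in the making shows C4-H1 at 2.04 Å, and the path closes with C4-H1 at 1.11 Å at the product end of the path.

As for the motion across the saddle point, C4-Si1 makes up 51% of the stretching of the three forming and breaking bonds in the imaginary mode, C4-H1 makes up 48% of the stretching of the three forming and breaking bonds in the imaginary mode, and Si1-H1 makes up 2% of the stretching of the three forming and breaking bonds in the imaginary mode. The path runs in two stages through a single transition state, with no minimum between them.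

How high is the climb? Unless something else is named, an energy here is an electronic energy at ωB97M-V/def2-TZVP on geometries from B3LYP-D3(BJ)/def2-SVP in the gas phase, and a barrier is counted from the complex of the two partners. The whole step carries a reaction energy in electronic energy between the minima at the two ends of the path at ωB97M-V/def2-TZVP//B3LYP-D3(BJ)/def2-SVP in the gas phase that comes to -66.0 kcal/mol. The climb itself comes out as a 3.6 kcal/mol barrier in electronic energy above the complex of the two partners at ωB97M-V/def2-TZVP//B3LYP-D3(BJ)/def2-SVP in the gas phase. The blind forecast of 9.0 kcal/mol for the barrier in electronic energy above the complex of the two partners at ωB97M-V/def2-TZVP//B3LYP-D3(BJ)/def2-SVP in the gas phase was 5.4 kcal/mol too high.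

The frontier orbitals come next. Partner A offers the HOMO of partner A at -5.7 eV at B3LYP-D3(BJ)/def2-SVP and the LUMO of partner A at -1.5 eV at B3LYP-D3(BJ)/def2-SVP. Partner B offers the HOMO of partner B at -8.9 eV at B3LYP-D3(BJ)/def2-SVP and the LUMO of partner B at 1.0 eV at B3LYP-D3(BJ)/def2-SVP. The gap from the HOMO of partner A to the LUMO of partner B at B3LYP-D3(BJ)/def2-SVP, 6.7 eV, is smaller than the gap from the HOMO of partner B to the LUMO of partner A at B3LYP-D3(BJ)/def2-SVP, 7.5 eV.

How far have the bonds come on the way up? The charges are IAO charges and the bond orders are of Wiberg's kind, in the IAO basis, at B3LYP-D3(BJ)/def2-SVP. Between the partners, partner A has given up 0.05 e of charge at the transition state, and partner B has taken up 0.05 e of charge at the transition state. The bond order of C4-Si1 at the transition state, 0.33, is larger than that of C4-H1, 0.15. The bond that breaks stands with Si1-H1 with a bond order of 0.76 at the transition state, and the bond from C4 to its oxygen stands with O7-C4 with a bond order of 1.39. Counted along each bond's own change, C4-Si1 has covered 38% of the way to its product bond order, C4-H1 has covered 16% of the way to its product bond order, and Si1-H1 has covered 19% of the way to its product bond order. On average the three forming and breaking bonds stand at 24% of their change in bond order, and the step has a synchronicity of 0.72 at the transition state. On the position of the saddle point along the path, the blind forecast that the transition state would be early holds: the transition state is early.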